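How much does the barrier of this step depend on the level of theory?

Let us start with the drawing: `CC(C)C1(C(C)C)C[C:7](=[O+:9][O-:8])C1>>CC(C)C1(C(C)C)C[C:7]2(C1)[O:9][O:8]2`. C7 carries two methylene groups of a carbon ring and is double-bonded to O9, which has a formal plus charge and holds O8, with its formal minus charge, at the end of the chain. The carbon ring has four members, and one of them bears two isopropyl groups. That carbon is joined to both methylene groups, so it stands across the ring from C7. On the right, C7-O8 forms and C7-O9 drops to a single bond. The product has a three-membered ring of one carbon and two oxygens, and both formal charges are gone.

The step drawn here, read from left to right, is a closure of a carbonyl oxide to a dioxirane.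

The saddle point and the minima on both sides were optimised at B3LYP-D3(BJ)/def2-SVP, and every other level here is a single point on those geometries. How high is the saddle point, where does the product lie, and what do the other levels give? The level is B3LYP-D3(BJ)/def2-SVP in the gas phase, the energies are given in electronic energy and a barrier is counted from the reactant at its lowest located minimum, unless something else is named.

At the geometry's own level, the calculation finds a 20.0 kcal/mol barrier at B3LYP-D3(BJ)/def2-SVP in the gas phase, in electronic energy, above the reactant at its lowest located minimum. The product side of this step stands at a reaction energy of -21.0 kcal/mol at B3LYP-D3(BJ)/def2-SVP in the gas phase, in electronic energy, between the reactant and the product, each at its lowest located minimum.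

Now take the dispersion term away. This step then has a 19.7 kcal/mol barrier at B3LYP/def2-SVP//B3LYP-D3(BJ)/def2-SVP in the gas phase, in electronic energy, above the reactant at its lowest located minimum. Its product side comes out at a reaction energy of -21.3 kcal/mol at B3LYP/def2-SVP//B3LYP-D3(BJ)/def2-SVP in the gas phase, in electronic energy, between the reactant and the product, each at its lowest located minimum. As for the term itself, at B3LYP-D3(BJ)/def2-SVP, in electronic energy, the D3(BJ) dispersion term moves the barrier, counted from the reactant at its lowest located minimum, by 0.3 kcal/mol: the two values count as about the same.

Next, change the basis set alone. Single points on those geometries yield an 18.6 kcal/mol barrier at B3LYP-D3(BJ)/6-31G(d)//B3LYP-D3(BJ)/def2-SVP in the gas phase, in electronic energy, above the reactant at its lowest located minimum, and for the product side they yield a reaction energy of -21.9 kcal/mol at B3LYP-D3(BJ)/6-31G(d)//B3LYP-D3(BJ)/def2-SVP in the gas phase, in electronic energy, between the reactant and the product, each at its lowest located minimum. Set against the geometry's own level, going from B3LYP-D3(BJ)/def2-SVP to B3LYP-D3(BJ)/6-31G(d)//B3LYP-D3(BJ)/def2-SVP, in electronic energy in the gas phase, lowers the barrier, counted from the reactant at its lowest located minimum, by 1.4 kcal/mol.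

What about another functional on that basis set? Here the saddle point carries a 19.9 kcal/mol barrier at M06-2X/6-31G(d)//B3LYP-D3(BJ)/def2-SVP in the gas phase, in electronic energy, above the reactant at its lowest located minimum, while the product side carries a reaction energy of -28.7 kcal/mol at M06-2X/6-31G(d)//B3LYP-D3(BJ)/def2-SVP in the gas phase, in electronic energy, between the reactant and the product, each at its lowest located minimum. For the shift, going from B3LYP-D3(BJ)/def2-SVP to M06-2X/6-31G(d)//B3LYP-D3(BJ)/def2-SVP, in electronic energy in the gas phase, moves the barrier, counted from the reactant at its lowest located minimum, by 0.1 kcal/mol: the two values count as about the same.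

Keep that functional and change its basis set. The same saddle point now has a 19.9 kcal/mol barrier at M06-2X/def2-TZVP//B3LYP-D3(BJ)/def2-SVP in the gas phase, in electronic energy, above the reactant at its lowest located minimum, and the product side has a reaction energy of -25.8 kcal/mol at M06-2X/def2-TZVP//B3LYP-D3(BJ)/def2-SVP in the gas phase, in electronic energy, between the reactant and the product, each at its lowest located minimum. Once more against the starting level, going from B3LYP-D3(BJ)/def2-SVP to M06-2X/def2-TZVP//B3LYP-D3(BJ)/def2-SVP, in electronic energy in the gas phase, moves the barrier, counted from the reactant at its lowest located minimum, by 0.1 kcal/mol: the two values count as about the same.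

One functional remains, on that same basis set. It assigns this step a 17.1 kcal/mol barrier at ωB97M-V/def2-TZVP//B3LYP-D3(BJ)/def2-SVP in the gas phase, in electronic energy, above the reactant at its lowest located minimum. The product side receives a reaction energy of -25.0 kcal/mol at ωB97M-V/def2-TZVP//B3LYP-D3(BJ)/def2-SVP in the gas phase, in electronic energy, between the reactant and the product, each at its lowest located minimum. Finally, going from B3LYP-D3(BJ)/def2-SVP to ωB97M-V/def2-TZVP//B3LYP-D3(BJ)/def2-SVP, in electronic energy in the gas phase, lowers the barrier, counted from the reactant at its lowest located minimum, by 2.9 kcal/mol.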